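How high is the barrier in `CCC(=O)[C:3](=[CH2:8])[C:7](C(=O)OC)=[N+:1]=[N-:5]>>CCC(=O)[C:3]1=[C:7](C(=O)OC)[N:1]=[N:5][CH2:8]1`, and what does its transition state look like?

The forecaster thought that the terminal nitrogen N5 would attack the methylene carbon C8. As drawn, from left to right, this step is a 1,5-electrocyclisation of a vinyldiazo compound to a 3H-pyrazole. Let us read the drawing slowly before we go on. C3 carries the propanoyl group and is joined by its double bond to the methylene carbon C8. C7 is joined to C3 by a single bond, and it carries the methyl ester and the diazo unit. In that unit N1 is bonded to C7, and N5 is the terminal nitrogen. If C8 and N5 join, the atoms C3, C7, N1, N5 and C8 form a five-membered ring. C8-N5 is the new bond. C3-C7 rises to a double bond, and C8-C3 and C7-N1 each drop to a single bond. N1-N5 is drawn as a double bond on both sides, so the drawing alone tells us nothing about it.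

Let us take the barrier as somebody with only the structures would approach it. The forecaster reasoned that the cost would lie in how far the methylene end and the diazo nitrogen must bend toward each other. It thought too that the diazo carbon would lose its push-pull stabilization on the way. The forecaster argued that the ester on C7 would stabilize the diazo reactant by delocalizing charge from that carbon, and that this would raise the barrier somewhat. It judged that the ketone on C3 would have little directing effect, since it would be cross-conjugated to the forming bond. The forecaster reasoned that the unsubstituted methylene C8 would bring no substituent penalty and no substituent rotation to pay for. It assumed that the reactant would already be nearly planar, and that the in-plane approach of N5 to C8 would be geometrically easy. The forecaster concluded that the barrier would stay under those of heavily substituted termini.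

The forecaster expected the forming bond to be still long at the transition state, because the electron reorganization would run ahead of bond formation. It reasoned that the double bonds would have moved to a midway position. The forecaster concluded that the ring would look neither like the reactant nor like the product, and it judged the transition state to be central.

Those are the expectations. Now we take the calculation, one item at a time. The path has a single stage. The transition state on that path carries a single imaginary frequency of 511i cm-1.

Take the new bond next. The closed ring has C8-N5 at 1.46 Å at the product end of the path, and the transition state has C8-N5 at 2.16 Å at the transition state. The forecast of 2.20 Å for C8-N5 was 0.04 Å too long, which counts as a hit.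

A length is one measure, and bonding can be counted too. For that count, bond orders are Wiberg bond orders in the IAO basis and charges are IAO charges, at B3LYP-D3(BJ)/def2-SVP. In the ring being closed, the transition state holds C8-N5 with a bond order of 0.46 at the transition state and N1-N5 with a bond order of 2.14. The carbon frame has C3-C7 with a bond order of 1.37 and C8-C3 with a bond order of 1.41. C8-N5 stands at 42% of its change in bond order. As to the look of that structure, the blind forecast that the transition state would be central holds: the transition state is central.

Now look at the two atoms that meet. The calculation has a charge of -0.27 e on C8 at the reactant end of the path and a charge of -0.33 e on C8 at the transition state. For the nitrogen it has a charge of -0.06 e on N5 at the reactant end of the path and a charge of -0.07 e on N5 at the transition state.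

That leaves the question you asked at the start, the energy. Barriers are counted from the minimum at the reactant end of the path; unless something else is named they are given in electronic energy, in the gas phase, at PBE0-D3(BJ)/def2-TZVP//B3LYP-D3(BJ)/def2-SVP. Closing the ring comes with a reaction energy of -7.5 kcal/mol in electronic energy between the minima at the two ends of the path at PBE0-D3(BJ)/def2-TZVP//B3LYP-D3(BJ)/def2-SVP in the gas phase. With a solvent around the molecule, going from the gas phase to the SMD (solvation model based on density) continuum model of toluene at B3LYP-D3(BJ)/def2-SVP, in electronic energy, lowers the barrier, counted from the reactant at its lowest located minimum, by 1.3 kcal/mol. Going from the gas phase to the SMD (solvation model based on density) continuum model of acetonitrile at B3LYP-D3(BJ)/def2-SVP, in electronic energy, lowers the barrier, counted from the reactant at its lowest located minimum, by 2.7 kcal/mol. Now the height itself. Keeping the structures of the saddle point and of the minima on both sides as B3LYP-D3(BJ)/def2-SVP gave them, the barrier in electronic energy above the minimum at the reactant end of the path in the gas phase is 28.3 kcal/mol at B3LYP-D3(BJ)/def2-SVP, 26.3 kcal/mol at B3LYP/6-31G(d), 26.4 kcal/mol at B3LYP-D3(BJ)/6-31G(d), 27.5 kcal/mol at B3LYP-D3(BJ)/def2-TZVP and 26.9 kcal/mol at PBE0-D3(BJ)/def2-TZVP. The blind forecast of 22.0 kcal/mol for the barrier in electronic energy above the minimum at the reactant end of the path at PBE0-D3(BJ)/def2-TZVP//B3LYP-D3(BJ)/def2-SVP in the gas phase was 4.9 kcal/mol too low.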